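Acetone imine and acetamide combine into one molecule: `C[C:7](C)=[NH:3].C[C:2](=O)[NH2:6]>>C[C:2](=O)[NH:3][C:7](C)(C)[NH2:6]`. How high is the barrier of this step, and where between reactants and product does its transition state stand? Energies are given in electronic energy at B3LYP-D3/TZVP in the gas phase, unless something else is named, and a barrier is counted from the separate reactants, each as the data set optimised it on its own. The energies are the RGD1 data set's own, at B3LYP-D3/TZVP; the set assigned the saddle point to this reaction with a trained classifier and reports no path followed from it at a DFT level; bond orders and charges are ours, at B3LYP-D3(BJ)/def2-SVP on the data set's geometries.

Which bonds change? In `C[C:7](C)=[NH:3]` the carbon C7 carries two methyl groups and a double bond to N3. In `C[C:2](=O)[NH2:6]` the carbonyl carbon C2 holds the amino nitrogen N6. In the product `C[C:2](=O)[NH:3][C:7](C)(C)[NH2:6]` the acyl carbon is bonded to N3, and the amino group stands on C7. So C7-N6 forms, N3-C2 forms, and C2-N6 breaks. The bond C7-N3 drops to a single bond. The carbonyl oxygen and all methyl groups keep their places, and no hydrogen changes its partner.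

What shape does the saddle point have? The four reacting atoms are C7, N3, C2 and N6. Each is tied to two of the others by a bond that changes, so they close a ring of four atoms, and the imine is inserted between the acyl carbon and its nitrogen.

How long are the bonds of this ring at the saddle point? The calculation gives C7-N6 at 1.88 Å and N3-C2 at 1.85 Å and C2-N6 at 1.59 Å at the transition state.

How strong are these contacts? Here charges are IAO charges and bond orders are Wiberg bond orders in the IAO basis, at B3LYP-D3(BJ)/def2-SVP on the data set's geometries. For the two new bonds, the bond order of C7-N6 at the transition state, 0.49, and that of N3-C2, 0.48, are about the same. The calculation gives the old amide bond as C2-N6 with a bond order of 0.77 at the transition state, and the former double bond as C7-N3 with a bond order of 1.29.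

How far has each bond come? In shares of the change between reactant and product, C7-N6 has made 49% of its change in bond order, and N3-C2 has made 41% of its change in bond order. For the breaking bond, C2-N6 has made 37% of its change in bond order.

Do the bonds change evenly, and where does the saddle point stand? The calculation gives a synchronicity of 0.92 at the transition state. Over the ring, on average the three forming and breaking bonds stand at 42% of their change in bond order at the transition state, and the transition state is central.

How high is the climb? The calculation gives a 46.7 kcal/mol barrier in electronic energy at B3LYP-D3/TZVP in the gas phase (above the separate reactants, each as the data set optimised it on its own).

What does the product side look like in energy? The calculation gives a reaction energy of -11.1 kcal/mol in electronic energy at B3LYP-D3/TZVP in the gas phase (between the molecules of the two sides, each as the data set optimised it on its own).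

What does the back reaction cost? For it the calculation gives a reverse barrier of 57.9 kcal/mol in electronic energy at B3LYP-D3/TZVP in the gas phase (above the product as the data set optimised it on its own).

In short: a barrier of 46.7 kcal/mol in electronic energy at B3LYP-D3/TZVP in the gas phase (above the separate reactants, each as the data set optimised it on its own); a central transition state.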